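What do the drawings alone fix? The acetoxymethyl member runs as `CS/[CH:2]=[CH:5]/[CH:4]=[CH2:9].CC(=O)OC[CH:7]=[O:3]>>CS[C@@H:2]1[CH:5]=[CH:4][CH2:9][O:3][C@@H:7]1COC(C)=O`, and the propyl member runs as `CS/[CH:2]=[CH:5]/[CH:4]=[CH2:9].CCC[CH:7]=[O:3]>>CCC[C@H:7]1[C@@H:2](SC)[CH:5]=[CH:4][CH2:9][O:3]1`. Both members use the same diene. C2 carries the methylthio group, and C9 is the methylene end of the diene. C2-C7 forms and C9-O3 forms, and a ring of six atoms closes that holds O3. The one change sits on C7, the carbonyl carbon, which is itself an atom that gains a bond. In the acetoxymethyl group, the carbon attached to C7 bears an ester oxygen. The propyl group is a plain chain of three carbons.

What could a reader of these structures say about the barrier before any energy is known? The forecaster reasoned that C2 of the diene would attack C7 of the aldehyde. It expected the ester oxygen to pull electron density away from C7 and to make that carbon a better electrophile. The propyl chain should release electron density weakly and make the C2-C7 bond harder to establish. The forecaster concluded that the acetoxymethyl member would have the lower barrier, and it guessed how wide the gap would be.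

Unless the sentence names something else, read every energy as electronic energy at ωB97M-V/def2-TZVP on geometries from B3LYP-D3(BJ)/def2-SVP in the gas phase and every barrier as measured from the separated molecules. On the order of the two members, the blind forecast that the acetoxymethyl member would have the lower barrier holds: the barrier in electronic energy above the separated molecules at ωB97M-V/def2-TZVP//B3LYP-D3(BJ)/def2-SVP in the gas phase for the acetoxymethyl member, 24.1 kcal/mol, is lower than that for the propyl member, 27.5 kcal/mol. The blind forecast of 2.5 kcal/mol for the gap by which the acetoxymethyl member would lie below the other, both barriers taken in electronic energy above the separated molecules at ωB97M-V/def2-TZVP//B3LYP-D3(BJ)/def2-SVP in the gas phase, came out 0.9 kcal/mol too small, which counts as a hit. Written as one difference across the swap on C7, the barrier in electronic energy above the separated molecules at ωB97M-V/def2-TZVP//B3LYP-D3(BJ)/def2-SVP in the gas phase of the propyl member lies 3.4 kcal/mol above that of the acetoxymethyl member.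

What has to be known next is what stands at the forming bonds. The changed group stands on C7. The bond to ask about next is C2-C7, and then C9-O3. For each of them a sceptic needs two things: how long it is at the transition state, and how much of its change in bond order it has made. How evenly the two bonds move is the third thing to check. Bond orders are Wiberg bond orders in the IAO basis, at B3LYP-D3(BJ)/def2-SVP. The two members are about the same in the C2-C7 distance, the C9-O3 distance, the mean share of their change in bond order that the two forming bonds have made and the synchronicity, all at the transition state.

And where on the path does the transition state stand? The transition state is central in both members.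

That leaves the end of the path, with the new ring closed. For the products, the reaction energy in electronic energy between the separate, relaxed molecules of the two sides at ωB97M-V/def2-TZVP//B3LYP-D3(BJ)/def2-SVP in the gas phase for the propyl member, -26.2 kcal/mol, is higher than that for the acetoxymethyl member, -28.6 kcal/mol.

One question remains: what do the barriers look like from the method that supplied the geometries? The barrier in electronic energy above the separated molecules at B3LYP-D3(BJ)/def2-SVP in the gas phase for the propyl member, 22.5 kcal/mol, is higher than that for the acetoxymethyl member, 16.9 kcal/mol.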